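Four bonds change places when an acetamide and an acetic acid meet as drawn in `C[C:9](O)=[O:4].O=[C:1]([NH2:3])[CH3:6]>>O=[C:1]=[NH:3].C[C:9](O)([OH:4])[CH3:6]`. The amide gives up its methyl group and one hydrogen of its amino group, and the acid's carbonyl group takes both, leaving isocyanic acid and a geminal diol. C9-C6 forms, O4-H3 forms, C6-C1 breaks and N3-H3 breaks, within a ring of six reacting atoms. As for names, partner A is `[CH3:6][C:1]([NH2:3])=O`, which bears C1, H3, N3 and C6, and partner B is `C[C:9](=[O:4])O`, which bears O4 and C9. In the calculation at either end of the path the molecules lie side by side in one complex.

Atom by atom, the IAO charge, at B3LYP-D3(BJ)/def2-SVP, in e at the reactant end of the path, then at the transition state, then at the product end: C6 -0.45, -0.56, -0.40; C1 0.45, 0.48, 0.54; N3 -0.51, -0.56, -0.49; H3 0.27, 0.32, 0.33; O4 -0.48, -0.48, -0.56; C9 0.53, 0.51, 0.42.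

C6 is the methyl carbon that leaves the amide carbonyl carbon C1 and ends up on the acid carbon C9. For this travelling methyl carbon, at the transition state C6 is more negative than at the reactant end of the path, by 0.11 e, and than at the product end, by 0.16 e.

The Wiberg bond orders (IAO basis, at B3LYP-D3(BJ)/def2-SVP) of the bonds that change, again at the reactant end of the path, the transition state and the product end: C9-C6 0.00, 0.45, 0.98; O4-H3 0.05, 0.60, 0.81; C6-C1 0.98, 0.39, 0.00; N3-H3 0.85, 0.27, 0.05; C1-N3 1.14, 1.59, 1.93; C9-O4 1.73, 1.22, 0.97.

N3-H3 is one of the two bonds from the amide nitrogen to hydrogen, and C9-C6 is the new link from the methyl group to the acid's carbonyl carbon. Across the ring, at the transition state N3-H3, which breaks, has gone through 72% of its change in bond order, the most among the bonds that form or break, and C9-C6, which forms, through 46%, the least. The transition state has a single imaginary frequency of 730i cm-1; of the stretching of the four forming and breaking bonds in that mode N3-H3 makes up the largest share, 34%. The amide has to release both its methyl group and a hydrogen, while the acid only opens its carbonyl group; to reach its shape at the transition state partner A needs 121.9 kcal/mol of electronic energy and partner B 24.4 kcal/mol at B3LYP-D3(BJ)/def2-SVP in the gas phase: the larger part of the distortion is partner A's. Set against that cost, the computed structure shows an electronic interaction energy of -68.1 kcal/mol between the two distorted partners at the transition state at B3LYP-D3(BJ)/def2-SVP in the gas phase.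

The Wiberg orders of an atom's own changing bonds, summed at the reactant end of the path, then at the transition state, then at the product end: C6 (C9-C6 and C6-C1): 0.98, 0.84, 0.98, with its lowest value at the transition state. Where a labelled atom with two or more changing bonds is more negative at the transition state than at either end of the path, the sum of these bonds' orders is lowest at the transition state, by 0.10 or more against both ends, in 95 of every 100 such atoms in the steps computed for this set as this one was, neither lowest nor highest by that much in 5, and highest in 0; C6 belongs to the 95 with the lowest sum at the transition state.

For the methyl and hydrogen transfer as a whole, the calculation finds a barrier in electronic energy above the separated molecules at ωB97M-V/def2-TZVP//B3LYP-D3(BJ)/def2-SVP in the gas phase that comes to 85.0 kcal/mol.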